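On the left of the arrow stand two molecules. In `COC(=O)[C:1]#[N+:8][S-:7]` a methyl ester group sits on C1 through its carbonyl carbon; C1 is joined to N8, which carries a formal positive charge, and the chain ends at S7, which carries a formal negative charge. In `COC[C:9]1=[CH:4]CCC1` a methoxymethyl group sits on C9 and one hydrogen on C4, the two carbons of the double bond. That double bond lies in a ring of five carbons. The right side of the arrow is `COC[C@@:9]12CCC[C@@H:4]1[C:1](C(=O)OC)=[N:8][S:7]2`.

As drawn, from left to right, this step is a 1,3-dipolar cycloaddition of a nitrile sulfide to an alkene.

Which end of the chain meets which carbon of the double bond? The labels settle it: C1 meets C4, and S7 meets C9. Two bonds form, C1-C4 and S7-C9. N8 takes on no new partner.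

What becomes of the multiple bonds? C1-N8, drawn as a triple bond on the left, drops to a double bond. C4-C9 drops to a single bond. The two formal charges are gone from the right side.

What is new in the product? A five-membered ring of C1, N8, S7, C9 and C4 now stands fused to the carbocycle along C4-C9. C1 bears the ester group and is doubly bonded to N8. S7 links N8 to C9. C9 keeps its methoxymethyl group and C4 its hydrogen, and both are drawn as stereocentres.

Electronic energies in the gas phase, barriers from the complex of the two partners; both levels on geometries from B3LYP-D3(BJ)/def2-SVP. Counted from the separated molecules this step's barrier at B3LYP/def2-SVP is 11.4 kcal/mol: the two first bind to a complex 0.3 kcal/mol below them, and it is from that complex that the climb to the saddle point starts; so the barriers here count from it. The depth of the complex is no sharp number here: in a double-zeta basis close partners borrow each other's basis functions, and that lowers both the complex and the transition state by a few kcal/mol against the separated molecules.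

11.7 kcal/mol at B3LYP/def2-SVP, 8.1 kcal/mol at B3LYP-D3(BJ)/def2-SVP: this step's barrier moves by -3.6 kcal/mol between the two. Among the 667 steps of its class computed alike the median move is -2.7 kcal/mol; between -3.8 kcal/mol and -1.2 kcal/mol lie eight of ten: this step lies inside that span. For a next step of this class computed alike: add the class's median to the barrier at B3LYP/def2-SVP and allow for 1.5 kcal/mol: in eight of ten or more of these steps the sum lay that near the barrier at B3LYP-D3(BJ)/def2-SVP. On this step itself 11.7 kcal/mol with the median added gives 9.0 kcal/mol, 0.9 kcal/mol from the 8.1 kcal/mol at B3LYP-D3(BJ)/def2-SVP: within that allowance; taken as it is, the barrier at B3LYP/def2-SVP misses that at B3LYP-D3(BJ)/def2-SVP by 3.6 kcal/mol; this step is one of the 667 steps counted.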